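`C[C:1]#[N+:3][O-:2].COC[CH:9]=[S:4]`

The ring of atoms in which the bonds change has five members, C1, N3, O2, C9 and S4, and it comes from two molecules: `C[C:1]#[N+:3][O-:2].COC[CH:9]=[S:4]>>COC[C@H:9]1[O:2][N:3]=[C:1](C)[S:4]1`. The step drawn here, read from left to right, is a 1,3-dipolar cycloaddition of a nitrile oxide to a thiocarbonyl group. On the left stands acetonitrile oxide, `C[C:1]#[N+:3][O-:2]`, whose C1 carries a methyl group and is triple-bonded to N3, with a formal plus charge on N3 and a formal minus charge on O2. Beside it stands a thioaldehyde, `COC[CH:9]=[S:4]`, whose C9 carries one hydrogen and a methoxymethyl group and is double-bonded to S4. On the right stands a single molecule, `COC[C@H:9]1[O:2][N:3]=[C:1](C)[S:4]1`, a five-membered ring with no formal charges, and no atom is lost on the way to it. Two new bonds join the molecules: C1-S4 forms, and O2-C9 forms. C1-N3 drops to a double bond, and S4-C9 drops to a single bond. C9 is now a stereocentre, and the product is drawn as one of its two mirror-image forms. Each reaction energy is the difference between the separate, relaxed molecules of the two sides: what the product side has, less what the reactant side has; in this class two molecules become one; geometries, harmonic frequencies and energies are all computed at B3LYP-D3(BJ)/def2-SVP in the gas phase; 298.15 K, every species an ideal gas at 1 atm. The correction of this step is +16.5 kcal/mol: its reaction energy is -43.6 kcal/mol in electronic energy and -27.1 kcal/mol in free energy. By itself the entropy term is +14.0 kcal/mol: of two molecules' translation and rotation only one molecule's is left in the product; zero-point energy and thermal enthalpy make up the other +2.5 kcal/mol of the correction. Leaving the class aside and counting all 22,021 computed steps in which two molecules become one, none larger than 28 non-hydrogen atoms, the correction has a median of +18.1 kcal/mol, and four in five lie between +16.1 kcal/mol and +19.7 kcal/mol; without a class to go by, the estimate is the electronic reaction energy plus 18.1 kcal/mol, give or take 2.0 kcal/mol. That margin comes from the classes counted, most of them cycloadditions, and does not hold for every class: many steps that join two molecules add only about 15 kcal/mol. Narrowed to this class (71 counted steps) the median correction is +16.5 kcal/mol and four in five fall between +15.3 kcal/mol and +18.0 kcal/mol; this step's own correction lies inside that range. The finer rule puts the reaction energy in free energy of a further step of the class at its electronic reaction energy plus 16.5 kcal/mol, margin 1.5 kcal/mol, that range's farthest reach from its median; what the margin covers is the correction's spread, not the error of a reaction energy. For this step the count of molecules alone leads to -25.5 kcal/mol, the calculation to -27.1 kcal/mol: a gap of 1.6 kcal/mol, inside the count's margin of 2.0 kcal/mol. With the class's median, -43.6 kcal/mol plus 16.5 kcal/mol, the estimate for this step, -27.1 kcal/mol, meets the computed value to the tenth; here the class's rule comes nearer.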